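Student: In what sequence do the bonds of this ring contraction change, and how high is the climb?

Let us start with what the drawing tells us. The reactant `[H]/[N:4]=[C:1]1\[CH:2]=[CH:3]C[CH:11]=[CH:6][NH:5]1` is a ring of seven atoms. C1 carries an exocyclic imine nitrogen, N4, and is flanked in the ring by C2 and by N5, which bears H5. There are two double bonds in the ring, C2 to C3 and C11 to C6, and one methylene group sits between C3 and C11. The product `C1[CH:3]2[CH:2]=[C:1]([NH2:4])[N:5]=[CH:6][CH:11]12` is bicyclic: a ring of three carbons shares an edge with a ring of six atoms, and N4 has become an amino group. Reading one structure against the other, C11-C3 forms, N4-H5 forms and N5-H5 breaks. Around them the double bonds are redrawn: C3-C2 drops to a single bond, C1-C2 rises to a double bond, C1-N4 drops to a single bond, C6-N5 rises to a double bond, and C11-C6 drops to a single bond.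

A forecaster who saw only these structures reasoned as follows. The forecaster thought that the hydrogen shift and the ring closure are two separate events, so the path should run in two stages through one transition state. It reasoned that N5 would have to release H5 before N4 could take it up, so N5-H5 was expected to change before N4-H5. The forecaster judged that a hydrogen shift between two nitrogens through a small ring would be costly, and the barrier was expected to reflect that. The forecaster pictured the hydrogen between the two nitrogens at the top, and the transition state should therefore be central.

Now we walk along the computed path. A word on conventions comes at the start: what follows is electronic energy at B3LYP-D3(BJ)/def2-SVP in the gas phase wherever nothing else is named, with each barrier counted from the minimum at the reactant end of the path. Likewise, the charges are IAO charges and the bond orders are of Wiberg's kind, in the IAO basis.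

Look at the three bonds that are made or broken, at the reactant end of the stretch. In the calculation, 2% into the stretch of the path in which the bonds change, the electronic energy at B3LYP-D3(BJ)/def2-SVP in the gas phase stands at 16.5 kcal/mol above the minimum at the reactant end of the path; C11-C3 is 2.11 Å long (bond order 0.14), N4-H5 is 2.30 Å long (0.01), N5-H5 is 1.02 Å long (0.87).

What is the sequence from there on? On the carbon bond against the hydrogen, along the path N4-H5 lags behind C11-C3. The other bond to H5 is described likewise: along the path C11-C3 changes before N5-H5. For the two bonds to H5 themselves, the blind forecast that N5-H5 would change before N4-H5 along the path does not hold: along the path N5-H5 and N4-H5 change together. As to the overall shape, the forecast that the path would run in two stages holds: the path runs in two stages through a single transition state, with no minimum between them.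

Next, look for the top of the profile and ask where H5 stands between its two nitrogens there. The computed path says that the transition state lies at 81% of the stretch of the path in which the bonds change. At that place, 81% into the stretch of the path in which the bonds change, the electronic energy at B3LYP-D3(BJ)/def2-SVP in the gas phase stands at 58.7 kcal/mol above the minimum at the reactant end of the path; C11-C3 is 1.57 Å long (bond order 0.86), N4-H5 is 1.45 Å long (0.35), N5-H5 is 1.23 Å long (0.52). Concerning the character of this saddle point, the blind forecast that the transition state would be central holds: judged by how far the bond changes have come, the transition state is central.

That leaves the height. The path's own top corresponds to a barrier of 58.7 kcal/mol in electronic energy above the minimum at the reactant end of the path at B3LYP-D3(BJ)/def2-SVP in the gas phase. A single-point energy on the same geometries yields a barrier of 57.7 kcal/mol in electronic energy above the minimum at the reactant end of the path at ωB97M-V/def2-TZVP//B3LYP-D3(BJ)/def2-SVP in the gas phase. The blind forecast of 45.0 kcal/mol for the barrier in electronic energy above the minimum at the reactant end of the path at B3LYP-D3(BJ)/def2-SVP in the gas phase was 13.7 kcal/mol too low.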